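`Clc1ccc(/[CH:2]=[CH:3]/[CH2:1][O:9][C:6](C(Cl)(Cl)Cl)=[NH:8])cc1`

A para-chlorophenyl group sits on C2 and a trichloromethyl group sits on C6 in the reaction `Clc1ccc(/[CH:2]=[CH:3]/[CH2:1][O:9][C:6](C(Cl)(Cl)Cl)=[NH:8])cc1>>Clc1ccc([C@@H:2]([NH:8][C:6](C(Cl)(Cl)Cl)=[O:9])[CH:3]=[CH2:1])cc1`. The step drawn here, read from left to right, is a [3,3]-sigmatropic rearrangement of an allylic imidate to an amide (the Overman type).

What exactly is the reactant? In `[NH:8]=[C:6]([O:9][CH2:1]/[CH:3]=[CH:2]/c1ccc(Cl)cc1)C(Cl)(Cl)Cl`, C2 carries the aryl ring and one hydrogen and is joined by a double bond to C3, which carries one hydrogen. C3 is joined by a single bond to C1, a methylene carbon. C1 bears O9, and O9 links it to C6. Besides the trichloromethyl group, C6 has a single bond to O9 and a double bond to N8, and N8 bears one hydrogen. Read along the chain, the six reacting atoms run N8, C6, O9, C1, C3, C2, and the two ends, N8 and C2, are unbonded as drawn.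

Which bonds change? N8-C2 forms, joining the two ends of that chain. O9-C1 breaks, in the middle of it. The other four bonds change their order: C6-O9 rises to a double bond, N8-C6 drops to a single bond, C1-C3 rises to a double bond, and C3-C2 drops to a single bond.

What shape do the reacting atoms take between the two structures? At the saddle point they form a ring of six atoms, a chair.

What is new in the product? In `[CH2:1]=[CH:3][C@H:2]([NH:8][C:6](=[O:9])C(Cl)(Cl)Cl)c1ccc(Cl)cc1`, C2 is a stereocentre that bears N8, and the methylene end C1 has lost its oxygen and closes a terminal vinyl group with C3. O9 is now the carbonyl oxygen on C6.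

The geometries come from B3LYP-D3(BJ)/def2-SVP; the barriers, electronic energies in the gas phase, count from the reactant at its lowest located minimum. From M06-2X/def2-TZVP to ωB97M-V/def2-TZVP this step's barrier goes from 37.9 kcal/mol to 35.0 kcal/mol: by -2.9 kcal/mol. The 122 steps of its class computed alike show -2.0 kcal/mol in the median for that change, eight of ten between -3.0 kcal/mol and -1.3 kcal/mol: this step lies inside that span. What to allow for on a next step of this class computed alike: 1.0 kcal/mol around the barrier at M06-2X/def2-TZVP with the class's median added, as in eight of ten or more of these steps. For this step the sum is 35.9 kcal/mol and the barrier at ωB97M-V/def2-TZVP 35.0 kcal/mol: 0.9 kcal/mol apart, within the allowance; without the median added the miss is 2.9 kcal/mol; this step is one of the 122 steps counted.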